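On seeing the structures, the forecaster thought of a cycloaddition of a five-membered ring diene bearing chlorine with an alkene bearing bromine and an aldehyde group. The reaction as drawn is `Cl[C:1]1=[CH:9][CH:7]=[CH:8]C1.O=C[C:2](Br)=[CH2:6]>>O=C[C@@:2]1(Br)[C@@H:8]2C[C@@:1](Cl)([CH:9]=[CH:7]2)[CH2:6]1`. Two bonds form, C1-C6 and C8-C2, and the reacting atoms make a ring of six atoms at the transition state, in the endo arrangement, with the aldehyde carbonyl group s-cis to the reacting C2-C6 double bond.

How unequal should the two new bonds be? The forecaster reasoned that the aldehyde group polarises the alkene, so that the methylene end C6 would react first with the diene. It thought that C2 would be the slower partner, since C2 carries both bromine and the aldehyde group and becomes quaternary. The forecaster therefore expected the contact at C6 to be clearly shorter than the one at C2. The chlorine on C1 was thought to do the shorter bond no great harm, because C1 would meet only the methylene end.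

How high should the climb be? The forecaster argued that the aldehyde group would help, that bromine at the quaternary centre would cost something, and that chlorine would damp the diene somewhat. The forecaster judged that the saddle point would still look like two approaching molecules, and so expected it to be early.

Now the names. In what follows, partner A is `Cl[C:1]1=[CH:9][CH:7]=[CH:8]C1`, which bears C1, C7, C8 and C9, and partner B is `[CH2:6]=[C:2](Br)C=O`, which bears C2 and C6.

What does the geometry look like? The optimised saddle point has a single imaginary frequency of 495i cm-1, and it shows C1-C6 measuring 2.03 Å at the transition state. The forecast of 2.12 Å for C1-C6 was 0.09 Å too long, which counts as a hit. The other contact appears as C8-C2 measuring 2.58 Å. On this second distance, the forecast of 2.62 Å for C8-C2 was 0.04 Å too long, which counts as a hit.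

Which motion carries the system over the top? In the vibration, C1-C6 makes up 84% of the stretching of the two forming bonds in the imaginary mode.

How high is the climb? For the energies, the level is ωB97M-V/def2-TZVP//B3LYP-D3(BJ)/def2-SVP in the gas phase and the energies are given in electronic energy, unless something else is named; a barrier is counted from the separated molecules. At the geometry's own level, the 16.0 kcal/mol of electronic energy to distort partner A, the 10.2 kcal/mol of electronic energy to distort partner B and the electronic interaction energy of -20.7 kcal/mol between them add up to the barrier of 5.5 kcal/mol in electronic energy above the separated molecules at B3LYP-D3(BJ)/def2-SVP in the gas phase. The refined energy yields a 12.1 kcal/mol barrier in electronic energy above the separated molecules at ωB97M-V/def2-TZVP//B3LYP-D3(BJ)/def2-SVP in the gas phase. The blind forecast of 15.0 kcal/mol for the barrier in electronic energy above the separated molecules at ωB97M-V/def2-TZVP//B3LYP-D3(BJ)/def2-SVP in the gas phase was 2.9 kcal/mol too high. Beyond the saddle point lies a reaction energy of -32.6 kcal/mol in electronic energy between the separate, relaxed molecules of the two sides at ωB97M-V/def2-TZVP//B3LYP-D3(BJ)/def2-SVP in the gas phase.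

How far have the bonds come at the top? For this question, bond orders are Wiberg bond orders in the IAO basis and charges are IAO charges, at B3LYP-D3(BJ)/def2-SVP. By that count C1-C6 has covered 49% of the way to its product bond order at the transition state, while C8-C2 has covered 21% of the way to its product bond order. Over both, the two forming bonds have made 35% of their change in bond order on average. As to where the saddle point lies on the path, the blind forecast that the transition state would be early holds: the saddle point is early.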